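`C#[C:3]/[C:4](=[CH:8]/O)[NH2:5]`

Two bonds change their partners in this step: C8-C3 forms and C4-C3 breaks. In the reactant `C#[C:3]/[C:4](=[CH:8]/O)[NH2:5]` the ethynyl carbon C3 is attached to C4, the alkene carbon that also bears the amino nitrogen N5, while the neighbouring alkene carbon C8 carries the hydroxyl group and one hydrogen. In the product `C#[C:3][CH:8](O)[C-:4]=[NH2+:5]` the ethynyl group stands on C8. C4 is left with two neighbours, C8 and N5, and is drawn with a negative formal charge next to a positively charged N5. Along with the migration, C4-C8 drops to a single bond and C4-N5 rises to a double bond. The whole change reads `C#[C:3]/[C:4](=[CH:8]/O)[NH2:5]>>C#[C:3][CH:8](O)[C-:4]=[NH2+:5]`. The ethynyl group thus moves from one carbon to the adjacent one, and at the saddle point the reacting atoms C3, C4 and C8 form a ring of three atoms.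

The saddle point and the minima on both sides of it were optimised at B3LYP-D3(BJ)/def2-SVP in the gas phase; every other level discussed below is a single point on those structures. Three questions are open for this case. How high is the barrier to the shift of the ethynyl group? What part of that number belongs to the dispersion term? By how much does the number move when the energy is evaluated again at another level?

As to conventions, what follows is electronic energy at B3LYP-D3(BJ)/def2-SVP in the gas phase wherever nothing else is named, with each barrier counted from the minimum at the reactant end of the path.

The dispersion term comes up at the outset, and here at B3LYP-D3(BJ)/def2-SVP, in electronic energy, the D3(BJ) dispersion term moves the barrier, counted from the minimum at the reactant end of the path, by 0.0 kcal/mol, which counts as about the same. Two further levels remain to be asked about. The calculation gives that going from B3LYP-D3(BJ)/def2-SVP to M06-2X/def2-TZVP//B3LYP-D3(BJ)/def2-SVP, in electronic energy in the gas phase, raises the barrier, counted from the minimum at the reactant end of the path, by 1.2 kcal/mol. For the remaining level it gives that going from B3LYP-D3(BJ)/def2-SVP to ωB97M-V/def2-TZVP//B3LYP-D3(BJ)/def2-SVP, in electronic energy in the gas phase, raises the barrier, counted from the minimum at the reactant end of the path, by 1.6 kcal/mol.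

What these shifts amount to in absolute terms can be set out in the same order of levels. According to the calculations, keeping the structures of the saddle point and of the minima on both sides as B3LYP-D3(BJ)/def2-SVP gave them, the barrier in electronic energy above the minimum at the reactant end of the path in the gas phase is 61.8 kcal/mol at B3LYP-D3(BJ)/def2-SVP, 61.8 kcal/mol at B3LYP/def2-SVP, 62.9 kcal/mol at M06-2X/def2-TZVP and 63.4 kcal/mol at ωB97M-V/def2-TZVP.

The remaining question is where the product minimum lies relative to the reactant minimum. At the level of the geometries the calculation gives a reaction energy in electronic energy between the minima at the two ends of the path at B3LYP-D3(BJ)/def2-SVP in the gas phase that comes to 37.9 kcal/mol. Leaving out the dispersion term yields a reaction energy in electronic energy between the minima at the two ends of the path at B3LYP/def2-SVP//B3LYP-D3(BJ)/def2-SVP in the gas phase that comes to 37.9 kcal/mol. Next comes a reaction energy in electronic energy between the minima at the two ends of the path at M06-2X/def2-TZVP//B3LYP-D3(BJ)/def2-SVP in the gas phase that comes to 35.7 kcal/mol. The series closes with a reaction energy in electronic energy between the minima at the two ends of the path at ωB97M-V/def2-TZVP//B3LYP-D3(BJ)/def2-SVP in the gas phase that comes to 33.4 kcal/mol.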